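`CN(C)C(=O)[C:7]1=[C:9](C(F)(F)F)[CH2:5][S:2](=O)(=O)[CH2:3]1`

A: Start with the drawing. C3 and C5 are methylene ends, each bonded to S2, and S2 carries two oxygens. C7 bears the dimethylamide group and C9 bears the trifluoromethyl group, and those two carbons share the ring double bond.

B: How large is the ring?

A: The ring of the reactant has five atoms. Drawn out, the step is `CN(C)C(=O)[C:7]1=[C:9](C(F)(F)F)[CH2:5][S:2](=O)(=O)[CH2:3]1>>CN(C)C(=O)[C:7]([C:9](C(F)(F)F)=[CH2:5])=[CH2:3].O=[S:2]=O`.

B: Which bonds change?

A: C5-S2 and C3-S2 break. C5-C9 rises to a double bond, C7-C3 rises to a double bond too, and C9-C7 drops to a single bond.

A: The step drawn here, read from left to right, is a cheletropic loss of sulfur dioxide from a 3-sulfolene to a diene.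

B: What would one expect from the structures alone?

A: The forecaster reasoned that neither substituent would touch the breaking bonds. It expected a barrier close to that of the unsubstituted ring, slightly lower through acceptor conjugation in the forming diene. The forecaster judged the loss of sulfur dioxide only mildly favourable in electronic energy. It expected the two products to lie slightly below the ring, tipped there by the acceptor groups.

B: On what footing do we compare?

A: What follows is electronic energy at ωB97M-V/def2-TZVP on geometries from B3LYP-D3(BJ)/def2-SVP in the gas phase wherever nothing else is named, with each barrier counted from the reactant at its lowest located minimum.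

B: How high is the saddle point?

A: The calculation finds a barrier of 36.0 kcal/mol in electronic energy above the reactant at its lowest located minimum at ωB97M-V/def2-TZVP//B3LYP-D3(BJ)/def2-SVP in the gas phase. The blind forecast of 34.0 kcal/mol for the barrier in electronic energy above the reactant at its lowest located minimum at ωB97M-V/def2-TZVP//B3LYP-D3(BJ)/def2-SVP in the gas phase lies 2.0 kcal/mol under the calculated value and counts as a hit.

B: Now walk through the kinds of energy.

A: First comes a barrier of 33.9 kcal/mol in electronic energy with zero-point energy above the reactant at its lowest located minimum at ωB97M-V/def2-TZVP//B3LYP-D3(BJ)/def2-SVP in the gas phase. Next stands a barrier of 34.2 kcal/mol in enthalpy above the reactant at its lowest located minimum at ωB97M-V/def2-TZVP//B3LYP-D3(BJ)/def2-SVP in the gas phase.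

B: And the free energy?

A: Here the saddle point sits at a barrier of 33.2 kcal/mol in free energy (harmonic, 1 atm) above the reactant at its lowest located minimum at ωB97M-V/def2-TZVP//B3LYP-D3(BJ)/def2-SVP in the gas phase. The treatment of the soft vibrations brings a barrier of 33.4 kcal/mol in free energy (low modes after Grimme, 1 atm) above the reactant at its lowest located minimum at ωB97M-V/def2-TZVP//B3LYP-D3(BJ)/def2-SVP in the gas phase.

B: What does the standard state add?

A: The standard state fixes the reference at which each species enters the free energy, a set pressure for a gas or a set concentration for a dissolved species. On the concentration scale we have a barrier of 33.2 kcal/mol in free energy (harmonic, 1 M) above the reactant at its lowest located minimum at ωB97M-V/def2-TZVP//B3LYP-D3(BJ)/def2-SVP in the gas phase. The companion figure is a barrier of 33.4 kcal/mol in free energy (low modes after Grimme, 1 M) above the reactant at its lowest located minimum at ωB97M-V/def2-TZVP//B3LYP-D3(BJ)/def2-SVP in the gas phase.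

B: Can the count start anywhere besides the reactant's lowest minimum?

A: It can start at the end of the path itself, which gives a barrier of 36.0 kcal/mol in electronic energy above the minimum at the reactant end of the path at ωB97M-V/def2-TZVP//B3LYP-D3(BJ)/def2-SVP in the gas phase.

B: And where does the step lead?

A: The path has a reaction energy of 14.6 kcal/mol in electronic energy between the minima at the two ends of the path at ωB97M-V/def2-TZVP//B3LYP-D3(BJ)/def2-SVP in the gas phase. The path also has a reaction energy of 3.1 kcal/mol in electronic energy between the minima at the two ends of the path at B3LYP-D3(BJ)/def2-SVP in the gas phase. Full separation gives a reaction energy of 18.4 kcal/mol in electronic energy between the separate, relaxed molecules of the two sides at ωB97M-V/def2-TZVP//B3LYP-D3(BJ)/def2-SVP in the gas phase. The blind forecast of -6.0 kcal/mol for the reaction energy in electronic energy between the separate, relaxed molecules of the two sides at ωB97M-V/def2-TZVP//B3LYP-D3(BJ)/def2-SVP in the gas phase lies 24.4 kcal/mol under the calculated value.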